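Notes to self on the propargyl vinyl ether step, `c1ccc(C[C@H:6]([C:1]#[CH:4])[O:9][CH:5]=[CH2:3])cc1>>c1ccc(C[CH:6]=[C:1]=[CH:4][CH2:3][CH:5]=[O:9])cc1`.

Start with what the drawing shows. C6 is the stereocentre. It carries a benzyl group, the alkyne carbon C1 and the ether oxygen O9. C1 is triply bonded to C4, which is a terminal carbon with one hydrogen. On the other side of O9 sits a vinyl group: C5 is attached to the oxygen and is doubly bonded to the methylene end C3. Going round from C3 through C5, O9, C6 and C1 to C4 gives six atoms in a chain, and the two ends are the atoms that get joined.

The bookkeeping from reactant `[CH:4]#[C:1][C@@H:6](Cc1ccccc1)[O:9][CH:5]=[CH2:3]` to product `[O:9]=[CH:5][CH2:3][CH:4]=[C:1]=[CH:6]Cc1ccccc1` is this. C3-C4 forms. O9-C6 breaks. C5-O9 rises to a double bond, giving the aldehyde. C6-C1 rises to a double bond, while C1-C4 goes from triple to double, and the two make up the allene. C3-C5 drops to a single bond. The phenyl ring is unchanged on both sides of the arrow. At the transition state the reacting atoms form a ring of six atoms.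

Now the view from the structures alone. The forecaster pictured the electrons moving round the six-atom array in a single motion, and it expected a smooth descent to the aldehyde with no intermediate. The forecaster reasoned that the benzyl group makes C6 a secondary carbon, so that the carbon-oxygen bond should be weakened and partial positive character on C6 should be supported. From that it expected O9-C6 to change before C3-C4. The forecaster thought the gain of a carbonyl group and an allene would make the step release energy, and it expected the ring to tighten gradually. The transition state should then sit in the middle of the path. For the height, the forecaster argued that the linear alkyne end would cost something to deform, that the secondary C6 would give something back, and that the gas phase would offer no stabilisation of a polarised transition state. It therefore expected a barrier in the usual range for a neutral vinyl ether rearrangement.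

Conventions before any number: energies are given in electronic energy at B3LYP-D3(BJ)/def2-SVP in the gas phase, unless something else is named, and a barrier is counted from the minimum at the reactant end of the path. Also, the bond orders are of Wiberg's kind, in the IAO basis and the charges are IAO charges.

Where is the top of the path, and where do the two ends of the chain and the ether bond stand there? In the calculation, at 43% of the stretch of the path in which the bonds change the electronic energy at B3LYP-D3(BJ)/def2-SVP in the gas phase is 24.5 kcal/mol above the minimum at the reactant end of the path, with C3-C4 at 2.19 Å (bond order 0.34), O9-C6 at 1.77 Å (0.53). On the location, the blind forecast that the transition state would be central does not hold: judged by how far the bond changes have come, the transition state is early.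

The climb itself comes out as a 24.5 kcal/mol barrier in electronic energy above the minimum at the reactant end of the path at B3LYP-D3(BJ)/def2-SVP in the gas phase. A single-point energy on the same geometry gives a 29.1 kcal/mol barrier in electronic energy above the minimum at the reactant end of the path at ωB97M-V/def2-TZVP//B3LYP-D3(BJ)/def2-SVP in the gas phase. For the height, the blind forecast of 27.0 kcal/mol for the barrier in electronic energy above the minimum at the reactant end of the path at B3LYP-D3(BJ)/def2-SVP in the gas phase came out 2.5 kcal/mol too high.

Next question: which of the two bonds moves when? The blind forecast that O9-C6 would change before C3-C4 along the path has the numbers leaning its way: the bond orders at the transition state put O9-C6 ahead, though the lead is not large enough on every measure for a firm call.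

What is left to look at is the product end, with the new carbon-carbon bond and the separated oxygen: at 97% of the stretch of the path in which the bonds change the electronic energy at B3LYP-D3(BJ)/def2-SVP in the gas phase is 7.5 kcal/mol below the minimum at the reactant end of the path, with C3-C4 at 1.58 Å (bond order 0.93), O9-C6 at 2.30 Å (0.05). As to the profile between those ends, the blind forecast that the path would run in one stage holds: the path runs in one stage.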